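Trust nothing that cannot be read off the drawing. The reaction as drawn is `C[c:2]1[n:4][cH:6][cH:10][n:9][n:3]1.CS(=O)(=O)/[CH:1]=[CH:7]/C>>CS(=O)(=O)[C@@H:1]1[C@@:2]2(C)[N:4]=[CH:6][C@H:10]([N:9]=[N:3]2)[C@H:7]1C`. In the ring, C2 carries the methyl group and stands between N3 and N4, while C10 carries a hydrogen and stands between N9 and C6. On the alkene, C1 carries the sulfone group and C7 carries the methyl group. Two bonds form, C2-C1 and C10-C7, and C1-C7 drops to a single bond. In the drawn product, N3-N9 rises to a double bond.

The step drawn here, read from left to right, is a Diels-Alder reaction of an azine with an alkene.

What would one expect from these groups? The forecaster reasoned that both carbon-carbon bonds would form at once through a single transition state. It expected one stage with no intermediate on the way. The forecaster judged both partners electron-poor, and it expected weak stabilisation of the transition state. Converting the ring into a bridged adduct should add to the cost, so the barrier should stand above that of a well-matched pair. The forecaster argued that bringing C2 and C1 together would be the more demanding contact. It mistook C7 for the better nucleophilic end, though the sulfone makes C7 the electrophilic end of the alkene, and it thought C10 a good electrophilic site. It concluded that C10-C7 should be the more advanced bond at the transition state, with C2-C1 lagging. The forecaster expected a central transition state because both new bonds would still be short of their final lengths.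

Now the calculation has to answer for each of these. Barriers are counted from the complex of the two partners; unless something else is named they are given in electronic energy, in the gas phase, at B3LYP-D3(BJ)/def2-SVP. Bond orders are Wiberg bond orders in the IAO basis.

Where do the atoms of C2-C1 and C10-C7 stand at a first point of the path? 1% into the stretch of the path in which the bonds change, the electronic energy at B3LYP-D3(BJ)/def2-SVP in the gas phase stands at 16.6 kcal/mol above the complex of the two partners; C2-C1 is 2.66 Å long (bond order 0.05), C10-C7 is 2.68 Å long (0.05).

Where does the transition state lie? The transition state comes at 54% of the stretch of the path in which the bonds change.

And what do the bond orders of C2-C1 and C10-C7 say of its position? The blind forecast that the transition state would be central holds: the two forming bonds have made 42% of their change in bond order at the transition state, on average: by that measure (under 40% early, over 60% late) it is central; where it lies on the way, in per cent of the stretch, is another measure.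

Does the path have more than one stage? The blind forecast that the path would run in one stage holds: the path has a single stage.

Do C10-C7 and C2-C1 change together or one after the other? C10-C7 and C2-C1 are about equally far along at the transition state. C10-C7 is half changed at 58% of the stretch of the path in which the bonds change, and C2-C1 is half changed at 61% of that stretch. The blind forecast that C10-C7 would change before C2-C1 along the path stays open: the calculation does not settle it.

How high is the barrier? The calculation arrives at a barrier in electronic energy above the complex of the two partners at ωB97M-V/def2-TZVP//B3LYP-D3(BJ)/def2-SVP in the gas phase that comes to 32.1 kcal/mol. Beside it stands a barrier in electronic energy above the complex of the two partners at B3LYP-D3(BJ)/def2-SVP in the gas phase that comes to 30.0 kcal/mol. The blind forecast of 27.0 kcal/mol for the barrier in electronic energy above the complex of the two partners at B3LYP-D3(BJ)/def2-SVP in the gas phase lies 3.0 kcal/mol under the calculated value.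

And where do C2-C1 and C10-C7 stand on the other side of the barrier? 98% into the stretch of the path in which the bonds change, the electronic energy at B3LYP-D3(BJ)/def2-SVP in the gas phase stands at 5.5 kcal/mol above the complex of the two partners; C2-C1 is 1.73 Å long (bond order 0.85), C10-C7 is 1.64 Å long (0.89).

At 98% of that stretch the path is not yet at its end: the energy there lies 9.2 kcal/mol above the minimum at the product end of the path. Last comes a reaction energy in electronic energy between the minima at the two ends of the path at B3LYP-D3(BJ)/def2-SVP in the gas phase that comes to -3.7 kcal/mol. For steps of this kind the more reliable ωB97M-V/def2-TZVP puts the reaction energy about 6 kcal/mol lower than B3LYP-D3(BJ)/def2-SVP does, which would make it about -10 kcal/mol for this step.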